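`c1ccc(CCSc2nc(Cc3ccccc3)c[c:1]([I:3])n2)cc1.[Cu:2]<-1([N:4]2C(CCC2)=O)<-[n]2ccc(C(C)(C)C)cc2-c2cc(cc[n]21)C(C)(C)C`

Start with what sits next to the metal, Cu2, in this step: `c1ccc(CCSc2nc(Cc3ccccc3)c[c:1]([I:3])n2)cc1.[Cu:2]<-1([N:4]2C(CCC2)=O)<-[n]2ccc(C(C)(C)C)cc2-c2cc(cc[n]21)C(C)(C)C>>[Cu:2]<-1(<-[n]2ccc(C(C)(C)C)cc2-c2cc(cc[n]21)C(C)(C)C)([I:3])([N:4]1C(CCC1)=O)[c:1]1cc(Cc2ccccc2)nc(SCCc2ccccc2)n1`. The ligands of Cu2 at the start include di-tert-butylbipyridine and a deprotonated pyrrolidinone. The bipyridine holds Cu2 through both of its ring nitrogens, and the lactam is attached through N4. What about the partner? It carries I3 on C1 of an aromatic ring with two nitrogens, and that ring also bears a benzyl group and a thioether ending in a phenyl group. What kind of step is this? The change drawn is an oxidative addition of an aryl halide to a neutral copper complex. In the drawing Cu2-C1 and Cu2-I3 form, and C1-I3 breaks. In the second minimum, then, Cu2 carries the bipyridine, N4, C1 and I3 together. The geometries and energies rest on OrbMol v2, which is a neural network potential. At the start the two molecules make up a single complex. At the start the aryl halide lies beside the complex and is not bound to Cu2, so the barrier holds its whole approach.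

The forecaster was given the structures, the type of step, the method and a remark on the start, but no number. The forecaster judged Cu2 fairly electron-rich, with the amide nitrogen N4 pushing charge into the metal and the tert-butyl groups adding a little donation through the bipyridine. Still, it reasoned that copper held its filled shell tightly, so that giving electrons to the carbon-iodine antibonding orbital came at a cost. It expected help from the aryl partner, whose electron-poor ring offered a low-lying acceptor orbital, and it judged the thioether and benzyl groups too remote to matter much. It reasoned that contact between the partners at the start pushed the barrier up somewhat. It expected a concerted saddle point at which Cu2, C1 and I3 met, with Cu2 bending away from linearity and the amide tilting aside, though here it mistook the starting copper, which is three-coordinate, for a linear centre. It judged the step uphill, towards a crowded metal centre with a strong aryl bond, helped a little by the electron-poor aryl and the amide donor. Because of that uphill course, it reasoned that the saddle point came fairly late.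

What did the calculation find? OrbMol v2 imitates ωB97M-V/def2-TZVPD, and a small network trained at this level on like steps corrected its electronic energies. All three points were computed with paired spins, as a singlet, and zero-point energy is left out of the electronic energies. Values are gas-phase electronic energy, measured from the starting form. The path begins with a climb of 16.9 kcal/mol to the saddle point. Just one starting conformer and arrangement of the partners was followed. Counted from the start, the final form is 12.9 kcal/mol higher, which leaves a barrier that comes to 4.0 kcal/mol for the way back.

What do Cu2, C1 and I3 do along the path? At the saddle point C1-I3 reads 2.35 Å; it is 2.10 Å in the first minimum and 3.06 Å in the second minimum. At the transition state Cu2-C1 is 2.12 Å, in the second minimum 1.90 Å, and Cu2-I3 is 2.60 Å at the saddle point and 2.51 Å in the second minimum. And the angles? At the saddle point the angle C1-Cu2-I3 is 59°, in the second minimum 87°, and the angle N4-Cu2-C1 is 88° in the transition structure and 79° in the second minimum. What about the amide nitrogen? At the saddle point Cu2-N4 is 1.95 Å, in the second minimum 1.91 Å.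

How did the forecast fare on the energies? The guess for the barrier, 23.0 kcal/mol, was 6.1 kcal/mol too high, and the forecast of 9.0 kcal/mol for the end minus the start ended up 3.9 kcal/mol too low. And on the distances? On Cu2-C1 at the saddle the forecaster said 2.00 Å, which is 0.12 Å too short, and the forecast of 2.45 Å for C1-I3 at the saddle came out 0.10 Å too long.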